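The forecaster could see the structures of the two reactants and of the product, and it could see which bond forms. It could see no number from the calculation. The step as drawn is `CO[c:1]1[cH:7][cH:8]c2c(C(=O)N(COC(c3c(Cl)cccc3Cl)=O)S2(=O)=O)c1OC.F[C:4](F)F>>Clc1cccc(Cl)c1C(OCN1S(C2=[CH:8][C@@H:7]([C:4](F)(F)F)[C:1](C(OC)=C2C1=O)OC)(=O)=O)=O`. In kind, the step is an attack of a small carbon radical on a carbon of a six-membered aromatic ring.

What do the structures show at the reacting carbon? In the substrate C7 carries a hydrogen and stands between C1 and C8 in the ring, and C1 carries a methoxy group. In the product C7 is bonded to C4, the carbon of the trifluoromethyl group, and C7 keeps its hydrogen. One bond forms, C7-C4.

What barrier should such a step have? The forecaster reasoned that the trifluoromethyl radical was strongly electrophilic and would add very readily to the ring. It expected charge transfer from the ring to the radical to lower the barrier further. The forecaster argued that the two methoxy groups would raise the ring's highest occupied orbital. The methoxy group on C1 should activate C7, in the forecaster's view. The fused sulfonyl imide should pull density away and offset part of this gain. The forecaster expected a clearly exothermic step. The new carbon-carbon bond should more than repay what the ring gives up.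

How long should the forming bond be at the transition state? The forecaster expected an early transition state with little pyramidalisation at C7. It reasoned that the forming bond should be longer than a normal single bond.

How high does the barrier lie? As for the energies, the measure is gas-phase electronic energy, from the separated molecules. A neural network potential named OrbMol v2 produced both energies and geometries. The addition comes out with a barrier of 2.5 kcal/mol. The blind guess of 3.0 kcal/mol for the barrier lies 0.5 kcal/mol over the calculated value. A single starting conformer underlies the barrier.

What separates the two sides in energy? For the step as a whole the calculation finds a reaction energy of -23.0 kcal/mol, between the separated, relaxed molecules of the two sides.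

How do the ring bonds at C7 look across the structures? The computed geometries have C1-C7 at 1.39 Å at the reactant end and C7-C8 at 1.39 Å in the path's first minimum. The second pair is C1-C7 at 1.42 Å in the transition state and C7-C8 at 1.42 Å at the transition state. The third pair is C1-C7 at 1.51 Å at the product end and C7-C8 at 1.50 Å at the path's product end.

What remains is the distance between the two carbons that join. The new bond shows C7-C4 measuring 1.54 Å in the path's last minimum and C7-C4 at 2.20 Å at the saddle. The guess of 2.32 Å for C7-C4 is 0.12 Å longer than the calculated value. The potential was fitted to ωB97M-V with def2-TZVPD. The energy of the separated reactants was raised by four tenths of a kcal/mol, to agree with DFT on similar steps.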